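Start with what sits around the reacting atoms, as you see them drawn: `C[Se@@:5]([CH2:8][C:4](c1ccccc1)=[CH2:3])=[O:7]>>C[Se:5][O:7][CH2:3][C:4](c1ccccc1)=[CH2:8]`. The step drawn here, read from left to right, is a [2,3]-sigmatropic rearrangement of an allylic sulfoxide or selenoxide (the Mislow-Evans type). Look at the left-hand side. What does the selenium carry? Se5 bears a methyl group, the oxygen O7 through a double bond, and the methylene carbon C8, and it is drawn with a defined configuration. And what lies next to that methylene carbon? C8 is bonded to C4, which carries a phenyl group, and C4 is joined by a double bond to the terminal methylene carbon C3. So the reactant is a methyl selenoxide whose other carbon group on selenium is an allyl unit, with the phenyl group on the middle carbon of that unit.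

Which bonds have to change? C3-O7 forms, and C8-Se5 breaks. In the same step, C4-C8 rises to a double bond, C3-C4 drops to a single bond, and Se5-O7 drops to a single bond. At the saddle point, the reacting atoms C3, C4, C8, Se5 and O7 form a ring of five atoms.

What is new on the right-hand side? The oxygen now links selenium to carbon: Se5 is left with the methyl group and O7, and O7 bears C3. C8 is now the terminal methylene carbon of the double bond, and C4 keeps its phenyl group. Se5 has no drawn configuration in the product.

Counted from the reactant at its lowest located minimum: electronic energies, gas phase, geometries from B3LYP-D3(BJ)/def2-SVP throughout. Between B3LYP-D3(BJ)/def2-SVP and B3LYP-D3(BJ)/def2-TZVP this step's barrier moves by +3.3 kcal/mol: from 9.4 kcal/mol to 12.7 kcal/mol. Over 99 steps of the class, computed alike, that change has a median of +5.9 kcal/mol; its middle eight tenths run from +2.4 kcal/mol to +7.2 kcal/mol: this step lies inside that span. Add the class's median to a barrier at B3LYP-D3(BJ)/def2-SVP: in eight of ten or more of these steps the sum lay within 3.5 kcal/mol of the barrier at B3LYP-D3(BJ)/def2-TZVP; on a next step of the class allow for as much. This step's own sum, 15.3 kcal/mol, misses its barrier at B3LYP-D3(BJ)/def2-TZVP by 2.6 kcal/mol: within the allowance; without the median added the miss is 3.3 kcal/mol; this step is itself among the 99 steps counted.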